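`Fc1c(F)c(F)c([C:1]2([N+:6](=[O:5])[O-:7])CC[CH2:2]2)c(F)c1F>>[O:5]=[N:6][OH:7].Fc1c(F)c(F)c([C:1]2=[CH:2]CC2)c(F)c1F`

`CC(C)(C)[C:1]1([N+:6](=[O:5])[O-:7])CC[CH2:2]1>>CC(C)(C)[C:1]1=[CH:2]CC1.[N:6](=[O:5])[OH:7]`

Read from left to right, both reactions drawn here are of one class: each is a five-centre loss of nitrous acid from a nitroalkane.

The pentafluorophenyl member and the tert-butyl member share one core: a saturated four-membered carbon ring with a nitro group on C1. C1 carries no hydrogen. Its four neighbours are N6, the varied group, C2 and a ring methylene. N6 holds two oxygens, O5 drawn with a double bond and O7 drawn with the negative charge. C2 is the ring methylene directly bonded to C1, and H2 is one of its two hydrogens.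

Both reactions make and break the same bonds. The H2-O7 bond forms, the H2-C2 bond breaks and the C1-N6 bond breaks. C2-C1 rises to a double bond.

The one group that changes sits on C1. In the pentafluorophenyl member it is a benzene ring with five fluorines, attached through its sixth carbon. In the tert-butyl member it is a carbon with three methyl groups. Either way the group is bonded directly to C1, an atom that loses its bond to N6, and it stands one atom away from C2. Its own bond to C1 stays intact.

N6 leaves with both oxygens and H2, as nitrous acid. The other product is a cyclobutene with its double bond between C1 and C2, and the varied group still on C1.

Each structure is optimised at B3LYP-D3(BJ)/def2-SVP, and the harmonic frequencies are computed on it at the same level; for either member a barrier is the height above the reactant at its lowest located minimum; the numbers compared are barriers at B3LYP-D3(BJ)/def2-SVP in the gas phase; gaps of 1.0 kcal/mol or less are left uncalled; zero-point-corrected means that the zero-point energy of the harmonic vibrations is added to the electronic energy.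

The barriers in electronic energy are 42.0 kcal/mol for the pentafluorophenyl member and 44.4 kcal/mol for the tert-butyl member; the gap is 2.4 kcal/mol, and the lower barrier is the pentafluorophenyl member's.

In the zero-point-corrected energy, the pentafluorophenyl member has a barrier of 36.8 kcal/mol and the tert-butyl member one of 38.8 kcal/mol: the pentafluorophenyl member has the lower barrier, by 2.0 kcal/mol.

Going from electronic energy to the zero-point-corrected energy, the barrier of the pentafluorophenyl member moves by -5.2 kcal/mol, that of the tert-butyl member by -5.6 kcal/mol: the gap (the tert-butyl member's barrier less the pentafluorophenyl member's) goes from +2.4 kcal/mol to +2.0 kcal/mol and so moves by 0.4 kcal/mol.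

Taking the counted pairs of the class together, 88 pairs of 93 reactions, 5.2 kcal/mol is the median size of a barrier's move and 0.2 kcal/mol that of a gap's; eight of ten gaps move by 0.3 kcal/mol or less; of the 46 pairs whose gap is called in electronic energy, the order in the zero-point-corrected energy is the same in 45, the reverse in none and too close to call in 1; this pair is one of those counted.

As for a further pair of this class, what the gap is in electronic energy serves as the estimate in the zero-point-corrected energy, and eight of ten stay within 0.3 kcal/mol of that; against a gap's 0.2 kcal/mol, a barrier's own median move is 5.2 kcal/mol: twice as much or more; the 0.3 kcal/mol comes from the spread of the gaps' moves and says nothing of the error of the harmonic treatment.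

Worked on this pair: a move of 0.4 kcal/mol, beyond the allowance of 0.3 kcal/mol; the pentafluorophenyl member has the lower barrier in electronic energy and in the zero-point-corrected energy alike: the order holds.

How often such an estimate holds was counted on some computed cases of the class; for further cases it may hold less often.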